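Look at what sits on the reacting atoms in `C[C:7](=[CH2:4])[C:9](F)=[CH2:5].C/[N:2]=[CH:3]/c1ccoc1>>C[C:7]1=[C:9](F)[CH2:5][N:2](C)[C@H:3](c2ccoc2)[CH2:4]1`. In the diene, C7 carries a methyl group and C9 carries a fluorine, and these inner carbons hold the methylene ends C4 and C5. In the imine, N2 carries a methyl group, while C3 carries a hydrogen and a furan ring. As drawn, from left to right, this step is a hetero-Diels-Alder reaction of a diene with a heterodienophile. What must change? C4-C3 forms and C5-N2 forms, and a six-membered ring closes. C7-C9 rises to a double bond, while C4-C7, C9-C5 and C3-N2 each drop to a single bond.

How high should the barrier be, judging from the structures alone? The forecaster reasoned that the imine would be a poor partner, with no strongly withdrawing group to activate it. The forecaster expected the furan ring to raise the barrier, since the imine would lose its conjugation with that ring. It reasoned that the diene would also have to pay for adopting its cisoid form. And the energy of reaction? The forecaster reasoned that trading two pi bonds for two sigma bonds in a new ring would release plenty of energy. It expected the lost conjugation to temper that gain. It also thought that the new carbon-nitrogen single bond would temper it, being weaker than a carbon-carbon one.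

Now to the calculation: unless something else is named, barriers are counted from the separated molecules and given in electronic energy, in the gas phase, at ωB97M-V/def2-TZVP//B3LYP-D3(BJ)/def2-SVP. For this step the calculation finds a 25.8 kcal/mol barrier at ωB97M-V/def2-TZVP//B3LYP-D3(BJ)/def2-SVP in the gas phase, in electronic energy, above the separated molecules. The blind forecast of 27.0 kcal/mol for the barrier in electronic energy above the separated molecules at ωB97M-V/def2-TZVP//B3LYP-D3(BJ)/def2-SVP in the gas phase turned out 1.2 kcal/mol too high, which counts as a hit.

Is that the only figure you can quote for this saddle point? Zero-point energy is the energy of vibration that every molecule keeps even in its lowest state. With that term in place, you have a 27.1 kcal/mol barrier at ωB97M-V/def2-TZVP//B3LYP-D3(BJ)/def2-SVP in the gas phase, in electronic energy with zero-point energy, above the separated molecules. Next comes enthalpy, with a 26.6 kcal/mol barrier at ωB97M-V/def2-TZVP//B3LYP-D3(BJ)/def2-SVP in the gas phase, in enthalpy, above the separated molecules. Free energy brings a 40.4 kcal/mol barrier at ωB97M-V/def2-TZVP//B3LYP-D3(BJ)/def2-SVP in the gas phase, in free energy (harmonic, 1 atm), above the separated molecules. Treat the low modes separately and you read a 41.0 kcal/mol barrier at ωB97M-V/def2-TZVP//B3LYP-D3(BJ)/def2-SVP in the gas phase, in free energy (low modes after Grimme, 1 atm), above the separated molecules. Switch the standard state and you read a 38.5 kcal/mol barrier at ωB97M-V/def2-TZVP//B3LYP-D3(BJ)/def2-SVP in the gas phase, in free energy (harmonic, 1 M), above the separated molecules. Take both steps and you arrive at a 39.1 kcal/mol barrier at ωB97M-V/def2-TZVP//B3LYP-D3(BJ)/def2-SVP in the gas phase, in free energy (low modes after Grimme, 1 M), above the separated molecules.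

What if you keep the geometries and change the method? With the saddle point and the minima on both sides kept as optimised at B3LYP-D3(BJ)/def2-SVP, the barrier in electronic energy above the separated molecules in the gas phase comes to 17.6 kcal/mol at B3LYP-D3(BJ)/def2-SVP, 22.3 kcal/mol at B3LYP-D3(BJ)/def2-TZVP, 23.7 kcal/mol at ωB97X-D/6-311+G(d,p) and 25.8 kcal/mol at ωB97M-V/def2-TZVP. How large are the steps? Set against B3LYP-D3(BJ)/def2-SVP, B3LYP-D3(BJ)/def2-TZVP//B3LYP-D3(BJ)/def2-SVP raises the barrier, counted from the separated molecules, by 4.7 kcal/mol; both barriers are in electronic energy in the gas phase. Likewise, set against B3LYP-D3(BJ)/def2-SVP, ωB97X-D/6-311+G(d,p)//B3LYP-D3(BJ)/def2-SVP raises the barrier, counted from the separated molecules, by 6.1 kcal/mol; both barriers are in electronic energy in the gas phase.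

What about a surrounding continuum? The barrier, counted from the separated molecules, moves by 1.0 kcal/mol on the way from the gas phase into a conductor-like polarizable continuum model of toluene, at B3LYP-D3(BJ)/def2-SVP, in electronic energy: the two values count as about the same. Swap the model, and the barrier, counted from the separated molecules, moves by 0.4 kcal/mol on the way from the gas phase into the SMD (solvation model based on density) continuum model of toluene, at B3LYP-D3(BJ)/def2-SVP, in electronic energy: the two values count as about the same. Now the other solvent. The barrier, counted from the separated molecules, rises by 1.8 kcal/mol on the way from the gas phase into a conductor-like polarizable continuum model of acetonitrile, at B3LYP-D3(BJ)/def2-SVP, in electronic energy. Swap the model once more, and the barrier, counted from the separated molecules, moves by 0.9 kcal/mol on the way from the gas phase into the SMD (solvation model based on density) continuum model of acetonitrile, at B3LYP-D3(BJ)/def2-SVP, in electronic energy: the two values count as about the same.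

Where does the step lead? The step shows a -26.1 kcal/mol reaction energy at B3LYP-D3(BJ)/def2-SVP in the gas phase, in electronic energy, between the minima at the two ends of the path. It shows a -28.7 kcal/mol reaction energy at ωB97M-V/def2-TZVP//B3LYP-D3(BJ)/def2-SVP in the gas phase, in electronic energy, between the minima at the two ends of the path. It has a -31.9 kcal/mol reaction energy at ωB97M-V/def2-TZVP//B3LYP-D3(BJ)/def2-SVP in the gas phase, in electronic energy, between the separate, relaxed molecules of the two sides. The blind forecast of -31.0 kcal/mol for the reaction energy in electronic energy between the separate, relaxed molecules of the two sides at ωB97M-V/def2-TZVP//B3LYP-D3(BJ)/def2-SVP in the gas phase turned out 0.9 kcal/mol too high, which counts as a hit.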